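Let us put the step on the board: `CC1(C)C(=C)[C@H]2[C@@H](C(=O)N2C(=C1)[C:2]([O-:8])=O)NC([C@@H](N)c1ccccc1)=O.[CH3:7][Br:6]>>C(N[C@H]1[C@@H]2C(=C)C(C)(C=C([C:2](=O)[O:8][CH3:7])N2C1=O)C)(=O)[C@@H](N)c1ccccc1.[Br-:6]`. We begin with the neighbours of the reacting atoms. O8 carries the formal negative charge and shares C2 with a second oxygen, so the substrate reacts through its carboxylate group. C2 is bonded to a ring carbon, and that ring carbon bears the ring nitrogen and a carbon-carbon double bond. On the other partner, C7 is a methyl carbon with three hydrogens, and Br6 is its one neighbour besides them. Further out, the substrate has a four-membered lactam, an amide side chain with a primary amine and a phenyl ring, an exocyclic methylene group, and two methyl groups on one ring carbon. None of these groups is drawn as changing.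

In kind, the step is a halide displacement at carbon by a carboxylate. As drawn, O8-C7 forms and C7-Br6 breaks. The negative charge sits on the substrate on the left of the arrow and on the bromide on the right.

That leaves us with several open questions. How long are the two reacting bonds at the saddle point? In the calculation we find lengths of 2.02 Å for O8-C7 and 2.38 Å for C7-Br6 in the transition state. Beside these we place C7-Br6 measuring 1.97 Å at the path's start and O8-C7 measuring 1.46 Å in the path's last minimum. What angle do O8 and Br6 make at C7? The optimised structure has O8-C7-Br6 at 176° at the saddle.

Now for the electrons: which partner gives them, and how far has each bond changed? GFN2-xTB supplied charges and Wiberg bond orders. The substrate has given up charge at the transition state, and the bromomethane has taken up charge at the saddle point. For the two reacting bonds, the computed values are a bond order of 0.31 for O8-C7 in the transition structure and a bond order of 0.58 for C7-Br6. What about the bond that joins O8 to the carboxylate carbon? There we read a bond order of 1.41 for C2-O8.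

One question remains on the board: how high is the barrier? Both energies and geometries were obtained with OrbMol v2 (a neural network potential). The zero is the complex of the two partners, with gas-phase electronic energy, except where stated. For this step, we arrive at a barrier of 13.0 kcal/mol. The barrier comes from a single starting conformer. The potential was fitted to ωB97M-V/def2-TZVPD.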